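Which bonds have to be made and broken to read `COC(=O)[C@@:8]12[C@@H]([Se]C)C[C@@H:6]([CH:5]=[CH:7]1)[O:2][C:3]2=O>>COC(=O)[C:8]1=[CH:7][CH:5]=[CH:6]C[C@@H]1[Se]C.O=[C:3]=[O:2]` from left to right?

The step drawn here, read from left to right, is a retro-Diels-Alder loss of carbon dioxide from the bicyclic adduct of a 2-pyrone and an alkene.

Let us take it atom by atom. Two bonds break, C8-C3 and C6-O2, and no new bond forms between atoms that are apart in the reactant. The remaining changes lie in bonds that already exist.

The reactant is a bridged bicycle. Its six-membered carbocycle runs from C8 through C7 and C5 to C6, then on through a methylene carbon and a carbon bearing a methylselenyl group, and back to C8. C5 and C7 are joined by the one carbon-carbon double bond of the molecule, and each carries one hydrogen. O2 and C3 form a two-atom bridge between C6 and C8: O2 is bonded to C6 and C3, and C3 is a carbonyl carbon bonded to C8. C8 carries four carbon neighbours, namely C7, C3, the selenium-bearing carbon and the carbonyl carbon of a methyl ester group. C6 carries one hydrogen, and its other neighbours are C5, O2 and the methylene carbon.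

O2 and C3 leave as carbon dioxide, in which O2-C3 rises to a double bond. The other product is a cyclohexadiene: C8-C7 rises to a double bond, C5-C6 rises to a double bond, and C7-C5 drops to a single bond. The ester group now stands on C8 as a substituent of a double bond, and the selenium-bearing carbon is the ring neighbour of C8.

Barriers are told in electronic energy, at B3LYP-D3(BJ)/def2-SVP; each barrier stands above the reactant at its lowest located minimum; a solvent model enters by single points alone, on the geometries optimised in the gas phase. The barrier of this step is 28.3 kcal/mol in the gas phase, 27.0 kcal/mol in a conductor-like polarizable continuum model of acetonitrile: a change of -1.3 kcal/mol. Looking at all 400 counted steps of this class, the median shift of the barrier is -1.8 kcal/mol; eight of ten lie between -2.4 kcal/mol and -0.8 kcal/mol; this step belongs to those counted and lies within that span. Where a further step of this class comes in, take 1.8 kcal/mol off its barrier in the gas phase to estimate the one in the conductor-like model of acetonitrile, the margin being 1.0 kcal/mol (so far does the span reach from its median); no error of a continuum model is in that margin, only the spread of the shift; at 1.0 kcal/mol the margin is over half of the median's 1.8 kcal/mol: the rule says which way the barrier shifts rather than how far. Worked through for this step, 28.3 kcal/mol less 1.8 kcal/mol equals 26.5 kcal/mol; in the conductor-like model of acetonitrile the calculation finds 27.0 kcal/mol; the gap, 0.5 kcal/mol, lies inside the margin; had nothing been taken off, 1.3 kcal/mol would lie between the two. B3LYP-D3(BJ)/def2-SVP puts this step's gas-phase barrier too low: on the same geometries ωB97M-V/def2-TZVP gives 35.6 kcal/mol.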